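`COCc1cc[c:7]([O:9][C:3](SC)=[S:6])cc1`

Notes on this step, from the drawing. C7 is a ring carbon of a benzene ring; both ring carbons next to it bear hydrogen, and the ring position opposite it bears a methoxymethyl group, which is a methylene on the ring, then an ether oxygen, then a methyl group. The step as drawn: `COCc1cc[c:7]([O:9][C:3](SC)=[S:6])cc1>>COCc1cc[c:7]([S:6][C:3](SC)=[O:9])cc1`. The step drawn here, read from left to right, is a 1,3 shift of an aryl group from oxygen to sulfur in O-aryl thiono compounds. On the left stands `COCc1cc[c:7]([O:9][C:3](=[S:6])SC)cc1`, a dithiocarbonate: C7 is bonded to O9, O9 is single-bonded to the central carbon C3, and C3 carries S6 as a thiocarbonyl sulfur plus a methylthio group. On the right stands `COCc1cc[c:7]([S:6][C:3](=[O:9])SC)cc1`, also a dithiocarbonate, with a carbonyl at C3: O9 is the carbonyl oxygen, and S6 links C3 to the ring at C7. The new bond on the product side is C7-S6, and the bond that is gone is C7-O9. C7 passes from O9 to S6. O9-C3 rises to a double bond. C3-S6 drops to a single bond. Electronic energies in the gas phase are used throughout; both levels are run on one set of geometries, from B3LYP-D3(BJ)/def2-SVP; each reaction energy is taken between the reactant and the product, each at its lowest located minimum. From M06-2X/def2-TZVP to ωB97M-V/def2-TZVP this step's reaction energy goes from -13.5 kcal/mol to -14.6 kcal/mol: the reaction energy shifts by -1.1 kcal/mol. Within the class, over 253 counted steps, the shift has its median at -1.2 kcal/mol; -1.5 kcal/mol to -1.1 kcal/mol holds eight of ten; this step, one of those counted, lies at the upper end of that span. As to a further step of the class, take 1.2 kcal/mol off its reaction energy at M06-2X/def2-TZVP to estimate the one at ωB97M-V/def2-TZVP; 0.3 kcal/mol is the margin, that span's farthest reach from its median; it is the shift's spread that the margin measures: how near either level comes to the true value is another matter. This step by the rule: -13.5 kcal/mol less 1.2 kcal/mol comes to -14.7 kcal/mol; the value computed at ωB97M-V/def2-TZVP is -14.6 kcal/mol, 0.1 kcal/mol away, inside the margin; if the 1.2 kcal/mol is left out, the gap comes to 1.1 kcal/mol.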